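At the reactant end of the path stands `[H]/N=C(/N)[C:6](=O)[CH2:1][CH3:9]`, in which the carbonyl carbon C6 is bonded to the oxygen, to C1 and to a carbon that bears an amino group and an imino group. C1 is a methylene carbon. It carries the methyl carbon C9, and one of the hydrogens on C9 is H9. C6 and C9 are both bonded to C1 and have no bond to each other. The step is written `[H]/N=C(/N)[C:6](=O)[CH2:1][CH3:9]>>[CH2:9]=[CH2:1].[H]/N=C(/N)[CH:6]=O`. One molecule gives two: `[CH2:9]=[CH2:1]`, which holds C1 and C9, and `[H]/N=C(/N)[CH:6]=O`, which keeps C6 and its oxygen and now holds the former H9 on C6. Comparing the two sides gives the list of changes. C6-H9 forms, C9-H9 breaks, C1-C6 breaks, and C1-C9 rises to a double bond. H9 thus passes from C9 to C6, and the carbon chain is cut between C1 and C6. The amino group, the imino group and the carbon-oxygen double bond are drawn alike on both sides, and no atom carries a formal charge on either side. At the transition state the reacting atoms form a ring of four atoms: C1, C6, C9 and H9.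

Three questions are open. Where along the path does the transition state lie? How high does it stand? Do the bonds change together or one after the other? The bonds are followed by their lengths and bond orders, and by bond order is meant the Wiberg bond order in the IAO basis. The level is B3LYP-D3(BJ)/def2-SVP in the gas phase and the energies are given in electronic energy, unless something else is named; a barrier is counted from the minimum at the reactant end of the path.

The saddle point of the path is the first place to look. The transition state lies at 42% of the stretch of the path in which the bonds change. There the eye goes to the two bonds of H9 and to C1-C6. 42% into the stretch of the path in which the bonds change, the electronic energy at B3LYP-D3(BJ)/def2-SVP in the gas phase stands at 82.8 kcal/mol above the minimum at the reactant end of the path; C6-H9 is 1.23 Å long (bond order 0.62), C9-H9 is 1.66 Å long (0.23), C1-C6 is 1.75 Å long (0.64). For this step the calculation gives an 82.8 kcal/mol barrier in electronic energy above the minimum at the reactant end of the path at B3LYP-D3(BJ)/def2-SVP in the gas phase. Beside it stands an 83.5 kcal/mol barrier in electronic energy above the minimum at the reactant end of the path at ωB97M-V/def2-TZVP//B3LYP-D3(BJ)/def2-SVP in the gas phase. As for the position of the saddle point, judged by how far the bond changes have come, the transition state is late.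

Does the path pass through a separate stage on its way? The path runs in one stage. Two comparisons at the saddle point involve the breaking carbon-carbon bond. At the transition state, C1-C6 is less advanced than C6-H9. At the transition state, C9-H9 is further along than C1-C6. Each bond also has its own midpoint along the path: C6-H9 is half changed at 34% of the stretch of the path in which the bonds change, C9-H9 is half changed at 32% of that stretch, and C1-C6 is half changed at 52% of that stretch.

The next place to look lies beyond the saddle point. Again the eye goes to the two bonds of H9 and to C1-C6. 76% into the stretch of the path in which the bonds change, the electronic energy at B3LYP-D3(BJ)/def2-SVP in the gas phase stands at 64.8 kcal/mol above the minimum at the reactant end of the path; C6-H9 is 1.12 Å long (bond order 0.85), C9-H9 is 2.02 Å long (0.02), C1-C6 is 2.06 Å long (0.25). At 76% of that stretch the path is not yet at its end: the energy there lies 34.1 kcal/mol above the minimum at the product end of the path. The step carries a 30.7 kcal/mol reaction energy in electronic energy between the minima at the two ends of the path at B3LYP-D3(BJ)/def2-SVP in the gas phase.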